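How far does the barrier of this formic acid step move between two kinds of calculation, and what do I allow for on the next step of its kind?

Look at the groups on the reacting atoms in `O[CH:8]=[O:2].C=[N:6][CH:1]=C>>C=[N:6][C@H:8](O)[O:2][CH:1]=C`. What is called its class here: steps of two public data sets, computed anew, whose bonds form, break and change in order between the same elements and in the same pattern as this one's.

On the left stands formic acid. Its carbon, C8, carries a hydrogen and a hydroxyl group and is doubly bonded to O2, the carbonyl oxygen. The second molecule is an open chain of four heavy atoms. A methylene end is doubly bonded to N6, N6 is singly bonded to C1, and C1, which carries one hydrogen, is doubly bonded to a second methylene end. So N6 is an imine nitrogen with a vinyl group on it, and C1 is the vinyl carbon attached to that nitrogen. Neither molecule carries a formal charge as drawn.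

Each molecule brings two reacting atoms, directly bonded to each other: C8 and O2 from the acid, N6 and C1 from its partner. C8-N6 forms, and O2-C1 forms. In the same step C1-N6 breaks and C8-O2 drops to a single bond. At the saddle point the reacting atoms form a ring of four atoms. The hydroxyl group, the hydrogens and both methylene ends stay on the atoms that carry them in the reactants.

In the product, C8 now bears N6 and O2 by two single bonds, beside its hydroxyl group and hydrogen, and it is drawn as a stereocentre. O2 now bears the vinyl group, and N6 bears C8 and its methylene end.

The geometries come from B3LYP-D3(BJ)/def2-SVP; the barriers, electronic energies in the gas phase, count from the separated molecules.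

-0.1 kcal/mol: by so much this step's barrier moves from M06-2X/def2-TZVP, 59.3 kcal/mol, to ωB97M-V/def2-TZVP, 59.2 kcal/mol. In its class, 121 steps computed alike, the same change comes to -1.0 kcal/mol in the median and to between -2.4 kcal/mol and -0.1 kcal/mol in eight of ten: this step lies at the upper edge of that span. In eight of ten or more of these steps the class's median, added to the barrier at M06-2X/def2-TZVP, gave the barrier at ωB97M-V/def2-TZVP to within 1.4 kcal/mol: on a next step of the class computed alike allow for that much. This step's own sum, 58.3 kcal/mol, misses its barrier at ωB97M-V/def2-TZVP by 0.9 kcal/mol: within the allowance; with nothing added the two barriers lie 0.1 kcal/mol apart; this step is one of the 121 steps counted.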